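In `C[Se@@:7](=[O:6])[CH2:2][CH2:5]c1ccc(OC(F)(F)F)cc1>>C[Se:7][OH:6].FC(F)(F)Oc1ccc([CH:5]=[CH2:2])cc1`, which bonds have to change, and how high is the barrier?

Five bonds are involved, and it helps to name them by label. H5-O6 forms. H5-C5 breaks. C2-Se7 breaks. C5-C2 rises to a double bond. Se7-O6 drops to a single bond. That makes one new bond, two broken bonds, one carbon-carbon link that gains double-bond character and one selenium-oxygen link that loses it.

Now see where those atoms stand in the reactant, `C[Se@@:7](=[O:6])[CH2:2][CH2:5]c1ccc(OC(F)(F)F)cc1`. Read it from the selenium end. Se7 has three neighbours: a methyl group, O6 through a double bond as drawn, and C2. C2 is a methylene carbon joined to C5, and C5 is a second methylene carbon that bears H5 and the benzene ring. The ring has six carbons and carries a trifluoromethoxy group opposite the chain. H5 starts on C5 and ends on O6, and both atoms belong to the same molecule. One molecule goes in, and two come out.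

One product is `C[Se:7][OH:6]`. There Se7 has two neighbours, its methyl group and O6, now drawn with a single bond, and O6 carries the former H5. The other product is `[CH2:2]=[CH:5]c1ccc(OC(F)(F)F)cc1`. There C2 has parted from selenium, C5 has parted from H5, and the two carbons are joined by the double bond. The ring and its trifluoromethoxy group come through as drawn, attached to C5. All of this is one step, with one saddle point between the reactant and the two products.

Energies are electronic, at B3LYP-D3(BJ)/def2-SVP; the barrier is counted from the minimum at the reactant end of the path; each number in a solvent rests on single points at the gas-phase geometries and is set against the gas phase; 0.5 kcal/mol or less counts as about the same. For this elimination the calculation finds a barrier of 17.1 kcal/mol in the gas phase. The saddle point carries H5 between C5 and O6. Acetonitrile raises the barrier by 1.2 kcal/mol in the conductor-like model and raises it by 0.8 kcal/mol in SMD. C2 and C5 stay bonded to each other on both sides of the step. Toluene raises the barrier by 0.6 kcal/mol in the conductor-like model and raises it by 0.4 kcal/mol in SMD: the second counts as about the same as in the gas phase. The methyl group stays on Se7 throughout the step. Acetonitrile leaves the barrier 0.6 kcal/mol above where toluene leaves it, both in the conductor-like model. The trifluoromethoxy group stands apart from all five bonds that change. By charge is meant the IAO charge. The named atoms are H5, the hydrogen on C5; C5 and C2, the two methylene carbons of the chain; O6, the oxygen on selenium; and Se7, the selenium itself: at them H5-O6 forms, H5-C5 and C2-Se7 break, C5-C2 rises to a double bond, and Se7-O6 drops to a single bond. Signs aside, the named atoms bear 0.46 e less charge at the transition state than at the reactant end of the path. Take 100 steps computed alike whose named atoms bear over 0.10 e less charge, signs aside, at the transition state: acetonitrile in the conductor-like model lowers the barrier in 31 of them, leaves it about the same in 35 and raises it in 34; this step is among the 34 with the higher barrier; in SMD acetonitrile raises this step's barrier.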